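`C[Si](C)(C)C[C:2](=O)[O:8]/[CH:4]=[CH:1]\[CH:7]=[N:3]\C`

We have one change on the board: the group on C2 is (trimethylsilyl)methyl in one member and isopropyl in the other, and the rest of the two molecules is identical. Let us draw the (trimethylsilyl)methyl member as its whole reaction, `C[Si](C)(C)C[C:2](=O)[O:8]/[CH:4]=[CH:1]\[CH:7]=[N:3]\C>>C[Si](C)(C)C[C:2](=O)[N:3](C)/[CH:7]=[CH:1]\[CH:4]=[O:8]`, and put the isopropyl member beside it as `C/N=C/C=C\OC(=O)C(C)C`.

Now we read the drawing. The acyl group moves from O8 to N3, at the far end of the chain through C4, C1 and C7. N3-C2 forms and O8-C2 breaks. Along the chain, C7-C1 rises to a double bond, as does C4-O8, while N3-C7 drops to a single bond and C1-C4 drops to a single bond too. N3 carries its methyl group throughout and ends up bonded to C2, C7 and that methyl carbon.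

Where does our change sit? The varied group is bonded directly to C2, an atom that gains one bond and loses another. What does it do to the barrier? What does it do to the new bond at N3, and to the old bond at O8?

We need a common footing for the energies: the level is ωB97M-V/def2-TZVP//B3LYP-D3(BJ)/def2-SVP in the gas phase and the energies are given in electronic energy, unless something else is named; a barrier is counted from the reactant at its lowest located minimum. On going through the pair, from the (trimethylsilyl)methyl member to the isopropyl member the barrier in electronic energy above the reactant at its lowest located minimum at ωB97M-V/def2-TZVP//B3LYP-D3(BJ)/def2-SVP in the gas phase goes down by 2.2 kcal/mol, from 16.7 kcal/mol to 14.5 kcal/mol.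

Let us look at each transition state, with N3-C2 taken up and then O8-C2. Bond orders are Wiberg bond orders in the IAO basis, at B3LYP-D3(BJ)/def2-SVP. How long is each of these bonds at the saddle point, and what share of its change in bond order has each made? The two members are about the same in the N3-C2 distance, the O8-C2 distance, the share of its change in bond order that N3-C2 has made and the share of its change in bond order that O8-C2 has made, all at the transition state.

Where does the saddle point stand along the path? In the calculation, the transition state is early in both members.

And where does the step end? For the two products, the reaction energy in electronic energy between the separate, relaxed molecules of the two sides at ωB97M-V/def2-TZVP//B3LYP-D3(BJ)/def2-SVP in the gas phase for the (trimethylsilyl)methyl member, -3.3 kcal/mol, and that for the isopropyl member, -3.8 kcal/mol, are about the same.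

Back to the barriers once more, now from the calculation that supplied the geometries: the barrier in electronic energy above the reactant at its lowest located minimum at B3LYP-D3(BJ)/def2-SVP in the gas phase for the isopropyl member, 11.7 kcal/mol, is lower than that for the (trimethylsilyl)methyl member, 13.7 kcal/mol.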